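The reactant is an open chain: a formamide group whose nitrogen is joined through a methylene group to a carbon that bears a methyl group and a primary amino group. The labelled reaction is `C[CH:9](CN[CH:7]=[O:8])[NH2:2]>>C[CH:9]1CN[CH:7]([NH2:2])[O:8]1`. In the product a five-membered ring holds one oxygen and one nitrogen, and the amino group sits on the ring carbon between them. C7-N2 forms, C9-O8 forms and C9-N2 breaks.

Atom by atom, the IAO charge, at B3LYP-D3(BJ)/def2-SVP, in e at the reactant end of the path, then at the transition state, then at the product end: C7 0.30, 0.31, 0.28; O8 -0.48, -0.65, -0.43; C9 0.02, 0.05, 0.09; N2 -0.56, -0.46, -0.57. O8 is the carbonyl oxygen of the formamide group, joined in the reactant to the formyl carbon alone, and the largest shift toward negative charge among the labelled atoms on the way to the transition state is O8's: 0.17 e. Signs left aside, there is more charge on the labelled atoms at the transition state than at the reactant end of the path or at the product end.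

Bond by bond, the Wiberg order (IAO basis, at B3LYP-D3(BJ)/def2-SVP) at the reactant end of the path, the transition state, the product end: C7-N2 0.00, 0.90, 1.00; C9-O8 0.00, 0.31, 0.94; C9-N2 1.01, 0.33, 0.00; C7-O8 1.73, 1.21, 0.93. C7-N2 joins the formyl carbon to the nitrogen of the amino group, and C9-O8 joins the methyl-bearing carbon to the former carbonyl oxygen; among the bonds that form or break the one furthest along at the transition state is C7-N2, which forms, at 90% of its change in bond order; the one least far along is C9-O8, which forms, at 33%. The synchronicity at the transition state is 0.76: it is counted only over the bonds that form or break (C7-N2, C9-O8 and C9-N2), not over those that only change their order, and 1 would mean that all of them have gone through the same share of their change in bond order. At the transition state the reacting atoms form a ring of four atoms, in which O8 stands between the formyl carbon and the methyl-bearing carbon. Reactant end of the path, transition state, product end: in that order, the sum of the Wiberg orders of the changing bonds that end at one atom: O8 (C9-O8 and C7-O8): 1.73, 1.52, 1.87, the transition state's the lowest of the three. For this migration of the amino group with closure of the ring by O8, the calculation gives a barrier of 86.4 kcal/mol in electronic energy above the minimum at the reactant end of the path at ωB97M-V/def2-TZVP//B3LYP-D3(BJ)/def2-SVP in the gas phase.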